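The quinoline with its fluorine, the piperidine carrying methyl and cyano on one carbon, and the cyclopropyl group on the sulfonyl all look the same on both sides of this step, and one drawing serves for both: `[C:5](=O)([c:1]1c(N2CCC(CC2)(C)C#N)c2cc(F)ccc2nc1)[N:9]1[CH2:3][CH2:7][N:4]([S:2](=O)(=O)C2CC2)[CH2:6][CH2:8]1`. The atoms to watch are C8-C6-N4-C7-C3-N9, a ring closed by the bond from N9 back to C8, with carbonyl carbon C5 on N9 and sulfonyl sulfur S2 on N4. No bond forms or breaks: this is a piperazine ring leaving its chair. The chair is the one in which S2 on N4 is equatorial. Both energies and geometries were taken from OrbMol v2, which is a neural network potential.

The forecaster started from cyclohexane and treated this ring as a softened version of it. It reasoned that N9, held almost flat by the carbonyl at C5, and N4, only shallowly pyramidal under the sulfonyl group, had softer torsions than carbon, which made eclipsing across the ring cheaper and pointed to a barrier and a twist-boat energy a little below those of the carbocycle. Against that, it judged that the amide had to keep its plane while C3 and C8 moved, and that strain from the carbonyl and the quinoline limited how far N9 could relax. The quinoline itself, set roughly perpendicular to the amide, was taken to ride along and add little. In the twist-boat it pictured N4 staying flattened, with the sulfonyl group pseudo-equatorial and clear of a flagpole contact, though the cyclopropyl group perhaps had to rotate. The shifted alignment of the sulfonyl and carbonyl dipoles was counted as nearly neutral. It settled on a barrier a little below that of cyclohexane and a twist-boat clearly above the chair.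

Now the calculation. The two minima are a chair and a twist-boat. The step stops short of the inverted chair, which was left out. Tracking the geometry along the path, the ring's puckering amplitude moves from 0.56 Å through 0.53 Å at the saddle to 0.74 Å. The twist about C5-N9 (zero when flat) measures about 0° in the transition state. The measure is gas-phase electronic energy, from the starting form. The ring pays for a climb of 7.3 kcal/mol to the saddle point. The path was traced from one starting conformer. The guess of 9.5 kcal/mol for the barrier lay 2.2 kcal/mol too high. The step ends 1.1 kcal/mol below its start, leaving 8.4 kcal/mol for the reverse step. On the end minus the start the forecaster named 5.0 kcal/mol, which is 6.1 kcal/mol too high. The potential was trained to match ωB97M-V in def2-TZVPD.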